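Take the reaction as drawn, `[CH:7]#[N+:4][NH-:1].COC(=O)[CH:9]=[CH2:5]>>COC(=O)[C@H:9]1[CH:7]=[N:4][NH:1][CH2:5]1`, and start with the groups that sit on the reacting atoms. What does C7 carry? One hydrogen, and a triple bond to N4. N4 bears a formal plus charge and has no hydrogen. N1 bears a formal minus charge and one hydrogen, and it ends the chain. So this three-atom partner has no substituent at all, only those two hydrogens.

Now the other partner, methyl acrylate. C9 and C5 share a double bond. C5 is a bare methylene end, while C9 carries one hydrogen and the ester group. You can see straight away that the two carbons differ: the ester group stands on C9, and C5 has none.

What has to happen to reach the product? Read the connections off the drawing. C7-C9 forms, and N1-C5 forms, so two bonds form. Which end meets which? The carbon end of the chain meets the carbon bearing the ester group, and the nitrogen end meets the methylene end. C9-C5 drops to a single bond. C7-N4 is drawn as a triple bond in the reactant and as a double bond in the product.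

Now count round the product: C9, C7, N4, N1, C5, then back to C9. That is a five-membered ring. N1 keeps its hydrogen, C7 keeps its hydrogen, and both formal charges are gone. The ester group stays on C9, which now bears four different groups and is drawn as one stereoisomer. Every atom of the two partners ends up in this one product.

And the saddle point on the way there? At it the reacting atoms form a ring of five atoms, with the ester carbonyl group s-cis to the C9-C5 double bond. How high does that saddle point stand?

No structure was relaxed in a solvent: each number there rests on single points at the gas-phase geometries and is set against the gas phase; energies are electronic, at B3LYP-D3(BJ)/def2-SVP, the barrier counted from the complex of the two partners; 0.5 kcal/mol or less counts as about the same. The calculation gives this step a barrier of 9.4 kcal/mol in the gas phase. Acetonitrile lowers the barrier by 1.2 kcal/mol in the conductor-like model and lowers it by 1.8 kcal/mol in SMD. Toluene lowers the barrier by 0.7 kcal/mol in the conductor-like model and lowers it by 1.2 kcal/mol in SMD. Between the two solvents in the conductor-like model the barrier differs by 0.5 kcal/mol, which counts as about the same. The charges are IAO charges. The labelled atoms are C7, N4 and N1 of the three-atom chain and C9 and C5 of the alkene, and at them C7-C9 and N1-C5 form, C9-C5 drops to a single bond and C7-N4 changes from triple to double. At the transition state the labelled atoms bear 0.22 e less charge, signs aside, than at the reactant end of the path. In every 100 steps computed alike whose labelled atoms bear over 0.10 e less charge, signs aside, at the transition state, acetonitrile in the conductor-like model lowers the barrier in 31, raises it in 33 and leaves it about the same in 36: this step belongs to the 31 with the lower barrier; in SMD acetonitrile lowers this step's barrier.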